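Exam question: trace the reaction `C/[N+:3]([CH2-:7])=[CH:1]/C.C[C:4]#[C:5]C=O>>C[N:3]1[CH2:7][C:5](C=O)=[C:4](C)[C@H:1]1C` from its reactant end to its product end, locating the transition state and stating the sequence of its bond changes.

Answer. In the first partner, C7 is a methylene end with a negative formal charge. It is bonded to N3, which has a positive formal charge and bears a methyl group. N3 is double-bonded to C1, and C1 bears a methyl group and a hydrogen. In the second partner, C4 and C5 are joined by a triple bond. C4 bears a methyl group, and C5 bears a formyl group. The step drawn here, read from left to right, is a 1,3-dipolar cycloaddition of an azomethine ylide to an alkyne. Two bonds form: C1-C4 and C7-C5. In the product as drawn, the ring has five members: N3, C7, C5, C4 and C1. C1-N3 drops to a single bond, and C4-C5 is drawn as a double bond in the ring, with the methyl group still on C4 and the formyl group still on C5.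

The path comes next, and it needs two conventions. Throughout, unless the sentence names something else, read every energy as electronic energy at B3LYP-D3(BJ)/def2-SVP in the gas phase and every barrier as measured from the complex of the two partners. Likewise, bond orders are Wiberg bond orders in the IAO basis and charges are IAO charges.

Watch C1 and C4, and also C7 and C5. In the calculation, 1% of the way along the stretch of the path in which the bonds change, the electronic energy at B3LYP-D3(BJ)/def2-SVP in the gas phase lies 1.4 kcal/mol above the complex of the two partners; C1-C4 measures 2.59 Å (bond order 0.12), C7-C5 measures 2.87 Å (0.05).

Where does the transition state lie? The transition state is reached at 15% of the stretch of the path in which the bonds change. How high is the barrier? The calculation gives a 2.7 kcal/mol barrier in electronic energy above the complex of the two partners at B3LYP-D3(BJ)/def2-SVP in the gas phase. Beside it stands a 3.6 kcal/mol barrier in electronic energy above the complex of the two partners at ωB97M-V/def2-TZVP//B3LYP-D3(BJ)/def2-SVP in the gas phase.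

How far have the two forming bonds come at the transition state? Early or late is judged here by the bond orders: on average the two forming bonds have come 17% of their way at the transition state (early under 40%, late over 60%), which makes it early; the place on the way, in per cent of the stretch, is a second measure. Which of the two new bonds has come further there? At the transition state, C7-C5 is less advanced than C1-C4.

Do the two new bonds change together or one after the other? Along the path C7-C5 lags behind C1-C4. At which place in the stretch has each new bond made half of its change? C1-C4 has made half of its change by 27% of the stretch of the path in which the bonds change, and C7-C5 has made half of its change by 60% of that stretch. Along the path the bonds change in one stage.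

Then, on the computed path, C1-C4 and C7-C5 are the bonds to look at again: 97% of the way along the stretch of the path in which the bonds change, the electronic energy at B3LYP-D3(BJ)/def2-SVP in the gas phase lies 52.1 kcal/mol below the complex of the two partners; C1-C4 measures 1.54 Å (bond order 0.96), C7-C5 measures 1.55 Å (0.95). The point at 97% of that stretch is not the path's end: its energy stands 23.4 kcal/mol above the minimum at the product end of the path. The step comes with a -75.5 kcal/mol reaction energy in electronic energy between the minima at the two ends of the path at B3LYP-D3(BJ)/def2-SVP in the gas phase.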